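What does a forecaster think on seeing `[H]/N=C/[C:8](O[NH:2][CH3:4])=[CH2:7]>>[H]/N=C/[C:8](=[O+]/[NH-:2])[CH2:7][CH3:4]` with nothing else to go on? The forecaster thought of a methyl group wandering from one end of a short chain to the other. As drawn, C4 is bonded to N2 in `[H]/N=C/[C:8](=[CH2:7])O[NH:2][CH3:4]` and to C7 in `[H]/N=C/[C:8]([CH2:7][CH3:4])=[O+]/[NH-:2]`. The C4-N2 bond breaks and the C4-C7 bond forms. The double bond drawn between C8 and C7 is a single bond in the product, the single bond between C8 and the oxygen becomes a double bond, the oxygen on C8 carries a formal positive charge there, and N2 a formal negative one.

How did the reasoning go on from that? The forecaster argued, mistakenly, that a saturated carbon crossing such a short array in one move is forbidden by orbital symmetry; with the oxygen lone pair taking part, such a shift is in fact allowed suprafacially with retention. It reasoned that a plain methyl group has neither a lone pair nor a pi system that could ease the passage. The product, with its separated charges and no medium around it, was expected to lie high above the reactant. From this the forecaster concluded that the transition state should be late and should look like the product. Both partial bonds to C4 were expected to be stretched to like lengths, with the methyl carbon pictured as a flat fragment caught between N2 and C7. For the barrier the forecaster expected a cost beyond that of an ordinary pericyclic step. It thought that the enol ether oxygen and the imine arm would give only slight help.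

What has to be known before any of this can be weighed? To begin with, whether there is one saddle point and what moves in it. In the calculation, the path runs in one stage, and the saddle point has a single imaginary frequency of 645i cm-1. Which stretch carries that mode? Here of the stretching of the two forming and breaking bonds in the imaginary mode, C4-C7 makes up 59%, and of the stretching of the two forming and breaking bonds in the imaginary mode, C4-N2 makes up 41%.

Next, where does C4 stand between its two partners? For reference, the optimised structures have C4-N2 measuring 1.46 Å at the reactant end of the path and C4-C7 measuring 1.54 Å at the product end of the path. The new bond comes out with C4-C7 measuring 2.18 Å at the transition state. On that distance, the forecast of 2.10 Å for C4-C7 was 0.08 Å too short, which counts as a hit. The bond to nitrogen is found with C4-N2 measuring 2.21 Å. The forecast of 2.10 Å for C4-N2 was 0.11 Å too short, which counts as a hit.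

Distances say where the atoms are; how much bonding is left or made is a separate question, and it needs a definition: by bond order is meant the Wiberg bond order in the IAO basis, by charge the IAO charge, at B3LYP-D3(BJ)/def2-SVP. The saddle point shows a C4-C7 bond order of 0.47 at the transition state and a C4-N2 bond order of 0.49. The bond beside them stands at a C8-C7 bond order of 1.44. Counted as progress, C4-C7 has made 47% of its change in bond order, and C4-N2 has made 53% of its change in bond order. The mean is then at hand: on average the two forming and breaking bonds stand at 50% of their change in bond order, along with a synchronicity of 0.93 at the transition state. Concerning the place of the saddle point on the path, the blind forecast that the transition state would be late does not hold: the transition state is central.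

Where does the charge go on the way? The computed values are C4 with a charge of -0.28 e at the reactant end of the path and C4 with a charge of -0.38 e at the transition state. For the nitrogen they are N2 with a charge of -0.20 e at the reactant end of the path and N2 with a charge of -0.30 e at the transition state. For the receiving carbon they are C7 with a charge of -0.37 e at the reactant end of the path and C7 with a charge of -0.29 e at the transition state.

Only the energies remain, and they need a convention: the level is ωB97M-V/def2-TZVP//B3LYP-D3(BJ)/def2-SVP in the gas phase and the energies are given in electronic energy, unless something else is named; a barrier is counted from the minimum at the reactant end of the path. How does the product end compare with the reactant end? The step has a 28.1 kcal/mol reaction energy in electronic energy between the minima at the two ends of the path at ωB97M-V/def2-TZVP//B3LYP-D3(BJ)/def2-SVP in the gas phase. How high is the saddle point, and does the answer depend on the functional? On the geometry's own level the calculation gives a 71.6 kcal/mol barrier in electronic energy above the minimum at the reactant end of the path at B3LYP-D3(BJ)/def2-SVP in the gas phase. A second functional yields a 78.3 kcal/mol barrier in electronic energy above the minimum at the reactant end of the path at M06-2X/def2-TZVP//B3LYP-D3(BJ)/def2-SVP in the gas phase. The reference value is a 77.0 kcal/mol barrier in electronic energy above the minimum at the reactant end of the path at ωB97M-V/def2-TZVP//B3LYP-D3(BJ)/def2-SVP in the gas phase. Against this number, the blind forecast of 60.0 kcal/mol for the barrier in electronic energy above the minimum at the reactant end of the path at ωB97M-V/def2-TZVP//B3LYP-D3(BJ)/def2-SVP in the gas phase was 17.0 kcal/mol too low.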